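What could the forecaster see, and what was hidden from it? It saw the drawn structures, the list of bonds that change, and the method. It saw no energy, no length and no bond order. The reactant is `Clc1ccc([C:5]2=[CH:4][CH:2]=[CH:9]C[CH2:8]2)cc1` and the product is `Clc1ccc([C:5]2=[CH:8]C[CH2:9][CH:2]=[CH:4]2)cc1`. In the reactant C8 is a saturated ring carbon next to C5, and C5 carries the chlorophenyl group. A diene runs from C5 through C4 and C2 to C9. The hydrogen H8 leaves C8 and arrives at C9: H8-C8 breaks and H8-C9 forms. In the drawing C8-C5 rises to a double bond, C5-C4 drops to a single bond, C4-C2 rises to a double bond and C2-C9 drops to a single bond. The ring of the molecule as drawn has six members.

From these structures the forecaster reasoned that the aryl group stays conjugated with a double bond on both sides of the step. It concluded that the two sides should lie close in energy. The forecaster pictured the hydrogen shared almost evenly between its two carbons, so it expected a central transition state. Both partial bonds to the hydrogen were expected to be stretched to a like degree, and the forming one was expected to be slightly the longer. For the barrier, the forecaster assumed that the ring would keep the two ends at a favourable distance. It thought that the aryl group on C5 should stabilise the delocalised fragment somewhat, and that the remote chlorine should count for very little. On that reasoning it guessed a barrier somewhat under that of an unsubstituted ring of the same kind.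

What has to be known before anything else? Whether the located structure is a true saddle point for this hydrogen transfer. The optimised structure has a single imaginary frequency of 1532i cm-1, and the path runs in one stage.

Where does the hydrogen sit there? Starting from an H8-C8 distance of 1.11 Å at the reactant end of the path, the bond to the donor carbon is stretched, and the saddle point shows an H8-C8 distance of 1.53 Å at the transition state. On this bond, the forecast of 1.41 Å for H8-C8 is 0.12 Å shorter than the calculated value and counts as a hit. The other contact needs the same question. The calculation finds an H8-C9 distance of 1.51 Å. For the bond to the accepting carbon, the forecast of 1.44 Å for H8-C9 is 0.07 Å shorter than the calculated value and counts as a hit.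

Lengths alone do not say how far the bonding has changed, and a definition is needed to go on: charges are IAO charges and bond orders are Wiberg bond orders in the IAO basis, at B3LYP-D3(BJ)/def2-SVP. The hydrogen carries an H8-C8 bond order of 0.44 at the transition state and an H8-C9 bond order of 0.44. Counted as progress, H8-C8 has made 54% of its change in bond order, and H8-C9 has made 47% of its change in bond order. What of the carbon frame? Around the ring the computed values are a C8-C5 bond order of 1.35, a C5-C4 bond order of 1.39 and a C4-C2 bond order of 1.47. The remaining one is a C2-C9 bond order of 1.38. Averaged over the two bonds to hydrogen, the two forming and breaking bonds have made 50% of their change in bond order on average. As to the place of the saddle point on the path, the blind forecast that the transition state would be central holds: the saddle point is central.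

How high is the climb? A convention has to be fixed for that: what follows is free energy (low modes after Grimme, 1 atm) at ωB97M-V/def2-TZVP on geometries from B3LYP-D3(BJ)/def2-SVP in the gas phase wherever nothing else is named, with each barrier counted from the reactant at its lowest located minimum. The two sides of the step are separated by a reaction energy in free energy (low modes after Grimme, 1 atm) between the separate, relaxed molecules of the two sides at ωB97M-V/def2-TZVP//B3LYP-D3(BJ)/def2-SVP in the gas phase that comes to 0.5 kcal/mol. The hydrogen transfer itself faces a 42.1 kcal/mol barrier in free energy (low modes after Grimme, 1 atm) above the reactant at its lowest located minimum at ωB97M-V/def2-TZVP//B3LYP-D3(BJ)/def2-SVP in the gas phase. The blind forecast of 36.5 kcal/mol for the barrier in free energy (low modes after Grimme, 1 atm) above the reactant at its lowest located minimum at ωB97M-V/def2-TZVP//B3LYP-D3(BJ)/def2-SVP in the gas phase lies 5.6 kcal/mol under the calculated value.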